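Two bonds change in `S1[C@@H]([C@H](c2ccc(C)o2)Nc2c(c(c2Nc2[c:5]([O-:6])c(S(=O)(N3CCN(C)CC3)=O)ccc2)=O)=O)CCC1.[CH3:4][Br:9]>>c1(C)oc(cc1)[C@@H]([C@@H]1SCCC1)Nc1c(c(c1=O)=O)Nc1[c:5](c(ccc1)S(=O)(N1CCN(CC1)C)=O)[O:6][CH3:4].[Br-:9]`: O6-C4 forms and C4-Br9 breaks. The step is a substitution of halide by an aryloxide. On the left, the substrate carries its negative charge on O6, and O6 is bonded to C5, a carbon of a benzene ring. The two ring carbons next to C5 each hold a substituent: one bears the amine nitrogen that links to the four-membered dione ring, the other bears the sulfonyl group. C4 is the methyl carbon of the bromomethane, with three hydrogens and Br9 around it.

What does the transition state look like? How close are O6 and C4 there, how long is C4-Br9, and how are the three atoms arranged? Which partner gives electrons? How large is the barrier?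

For the bromomethane, the computation yields C4-Br9 of length 1.95 Å at the path's start. The saddle point shows 1.88 Å for O6-C4 and 2.54 Å for C4-Br9 in the transition structure. The three reacting atoms make an angle O6-C4-Br9 of 174° in the transition state. In the product, the new bond has O6-C4 measuring 1.46 Å at the path's product end.

What do those transition state distances amount to as bonding? Here, GFN2-xTB provided charges and Wiberg bond orders. The saddle point has an O6-C4 bond order of 0.45 at the transition state and a C4-Br9 bond order of 0.43. The bond from the ring to the oxygen comes in as well, with a C5-O6 bond order of 1.24. As for the electrons, the substrate has given up charge at the transition state, and the bromomethane has taken up charge at the transition state.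

That leaves the height of the climb. The energies and structures were obtained with OrbMol v2, which is a neural network potential. For the energy, energies are gas-phase electronic energy, measured from the two partners' complex, save where noted. The calculation comes to a barrier of 21.5 kcal/mol. The path was traced from a single starting conformer. The potential was trained to match ωB97M-V/def2-TZVPD.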